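The forecaster's first thought on seeing `Clc1cccc([N:8]=[N+:9]=[N-:2])c1.O=[N+]([O-])[C:1]1=[CH:4]CCC1>>O=[N+]([O-])[C@@:1]12CCC[C@@H:4]1[N:8](c1cccc(Cl)c1)[N:9]=[N:2]2` was that the nitro group on C1 should leave the alkene electron-poor. As drawn, from left to right, this step is a 1,3-dipolar cycloaddition of an azide to an alkene. Partner A is `[N-:2]=[N+:9]=[N:8]c1cccc(Cl)c1`, which bears N2, N8 and N9, and partner B is `O=[N+]([O-])[C:1]1=[CH:4]CCC1`, which bears C1 and C4.

You can read the rest off the drawing. N8 and N2 are the two ends of the azide chain, N9 is the middle nitrogen, and the aryl ring with its chlorine is attached to N8. C1 and C4 share the double bond of partner B, C1 carries the nitro group and C4 carries a hydrogen. N8-C4 forms, N2-C1 forms, and a new ring closes.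

What comes next, if you have only these structures in front of you? The forecaster reasoned that the main orbital interaction would run from the filled azide orbital to the empty alkene orbital. It thought the chlorine would slightly lower the donor ability of the azide, and it judged that neither partner would be exceptionally activated.

What did that mean for the barrier? The forecaster assumed that azide additions to simple alkenes would be intrinsically slow. It argued that bringing two molecules together would cost an entropy term in the free energy.

And the bonds? The forecaster expected an asynchronous transition state. N8-C4 should be clearly more advanced, carrying the main orbital interaction at the less substituted carbon. N2-C1 should trail at the carbon with the nitro group and stay long.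

Where on the path would that put the transition state? The forecaster argued that an exergonic reaction with both forming bonds still extended and the azide bend incomplete would have a central transition state.

Now open the calculation. How long are the two forming bonds? The optimised structure has N8-C4 measuring 2.12 Å at the transition state. The forecast of 2.05 Å for N8-C4 turned out 0.07 Å too short, which counts as a hit. On the nitro side you meet N2-C1 measuring 2.19 Å. The forecast of 2.35 Å for N2-C1 turned out 0.16 Å too long. For a yardstick, look at the finished ring, with N8-C4 measuring 1.47 Å at the product end of the path and N2-C1 measuring 1.48 Å.

How far have the bonds come in electronic terms? Charges are IAO charges and bond orders are Wiberg bond orders in the IAO basis, at B3LYP-D3(BJ)/def2-SVP. The calculation assigns an N8-C4 bond order of 0.34 at the transition state and an N2-C1 bond order of 0.31. The bonds already present carry a C4-C1 bond order of 1.44 and an N2-N9 bond order of 2.13. The two forming bonds have made 34% of their change in bond order on average. The blind forecast that the transition state would be central does not hold: this is an early transition state.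

What does the path itself do? The path runs in one stage, and along the path N8-C4 and N2-C1 change together. The motion across the saddle point comes with a single imaginary frequency of 372i cm-1, and of the stretching of the two forming bonds in the imaginary mode, N8-C4 makes up 40%.

Now for the energies. What does it cost to distort the two partners? Here the level is ωB97X-D/def2-TZVP//B3LYP-D3(BJ)/def2-SVP in the gas phase, energies are told in free energy (harmonic, 1 atm) and a barrier is measured from the separated molecules, save where something else is named. In the calculation, the electronic distortion energy of partner A at B3LYP-D3(BJ)/def2-SVP in the gas phase, 19.8 kcal/mol, is larger than that of partner B, 7.4 kcal/mol. Set against that, you have an electronic interaction energy of -17.6 kcal/mol between the two distorted partners at the transition state at B3LYP-D3(BJ)/def2-SVP in the gas phase.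

Where does the step end up? The computed step has a -12.2 kcal/mol reaction energy between the separate, relaxed molecules of the two sides, in free energy (harmonic, 1 atm) at ωB97X-D/def2-TZVP//B3LYP-D3(BJ)/def2-SVP in the gas phase.

And how high is the barrier? Keeping the structures of the saddle point and of the minima on both sides as B3LYP-D3(BJ)/def2-SVP gave them, the barrier in free energy (harmonic, 1 atm) above the separated molecules in the gas phase is 23.8 kcal/mol at B3LYP-D3(BJ)/def2-SVP, 32.8 kcal/mol at B3LYP/6-31G(d), 23.0 kcal/mol at B3LYP-D3(BJ)/6-31G(d), 27.7 kcal/mol at ωB97X-D/def2-SVP and 32.2 kcal/mol at ωB97X-D/def2-TZVP. The blind forecast of 27.0 kcal/mol for the barrier in free energy (harmonic, 1 atm) above the separated molecules at ωB97X-D/def2-TZVP//B3LYP-D3(BJ)/def2-SVP in the gas phase turned out 5.2 kcal/mol too low.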